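What could the forecaster see, and what not? It had the drawn structures, the list of bonds that change, and the question. It had no number of the calculation. The reactant is `C=C(N)COC(=O)CC`, and the whole step with its labels is `C=[C:3]([NH2:8])[CH2:9]O[C:6](CC)=[O:4]>>CC[C:6]1([OH:4])O[CH2:9]1.C=[C:3]=[NH:8]`. Read off the drawing, four bonds are at stake. C9-C6 forms and closes a three-membered ring with the ester oxygen. O4-H8 forms on the former carbonyl oxygen. C9-C3 breaks, which sets free `C=[C:3]=[NH:8]`. N8-H8 breaks on the amino group. The other product is `CCC1(O)CO1`. The reacting atoms lie on a ring of six.

What did the forecaster make of this? The forecaster judged both products to lie high above the reactant, and it reasoned that the transition state should therefore come late and high. The forecaster thought that the bond from the methylene carbon to the vinyl carbon was an ordinary single bond, one that would get no push until the hydrogen had left nitrogen. In the forecaster's view the ester carbonyl would be a weak partner for a migrating carbon. It reasoned that the small ring and the hydrogen transfer would have to be organised in one and the same arrangement. From all this the forecaster concluded that the barrier should belong with very difficult rearrangements. For the geometry, the forecaster pictured a new carbon-carbon bond that would be advanced but still stretched. The hydrogen was expected roughly midway, somewhat beyond a normal distance from oxygen.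

What has to be known to test this? To begin with, the geometry of the saddle point. The calculation gives 1.71 Å for C9-C6 and 1.26 Å for O4-H8 and 2.21 Å for C9-C3 and 1.21 Å for N8-H8 at the transition state. How do these lengths stand against the finished and the intact bonds? The two new bonds end as C9-C6 measuring 1.48 Å at the product end of the path and O4-H8 measuring 0.98 Å. The two breaking bonds start as C9-C3 measuring 1.51 Å at the reactant end of the path and N8-H8 measuring 1.02 Å.

Lengths alone do not say how far each bond has changed, and a second yardstick is needed. A word on its definition: the charges are IAO charges and the bond orders are of Wiberg's kind, in the IAO basis, at B3LYP-D3(BJ)/def2-SVP. By this yardstick the calculation finds that C9-C6 has covered 61% of the way to its product bond order at the transition state and that C9-C3 has covered 68% of the way to its product bond order. For the hydrogen, O4-H8 has covered 44% of the way to its product bond order, and N8-H8 has covered 45% of the way to its product bond order. Over the whole set, on average the four forming and breaking bonds stand at 55% of their change in bond order.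

Which atoms move as the system crosses the top? The saddle point has a single imaginary frequency of 1131i cm-1. Within that mode, of the stretching of the four forming and breaking bonds in the imaginary mode, O4-H8 makes up 54%, and of the stretching of the four forming and breaking bonds in the imaginary mode, N8-H8 makes up 42%. As for the course of the path, the path runs in one stage.

Only now does the question of height arise, and it needs a convention: barriers are counted from the minimum at the reactant end of the path; unless something else is named they are given in electronic energy, in the gas phase, at ωB97M-V/def2-TZVP//B3LYP-D3(BJ)/def2-SVP. For the climb the calculation gives a barrier of 98.3 kcal/mol in electronic energy above the minimum at the reactant end of the path at ωB97M-V/def2-TZVP//B3LYP-D3(BJ)/def2-SVP in the gas phase. For the balance of the step it gives a reaction energy of 56.1 kcal/mol in electronic energy between the minima at the two ends of the path at ωB97M-V/def2-TZVP//B3LYP-D3(BJ)/def2-SVP in the gas phase.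

There remain the four items, one by one. On the height: the blind forecast of 70.0 kcal/mol for the barrier in electronic energy above the minimum at the reactant end of the path at ωB97M-V/def2-TZVP//B3LYP-D3(BJ)/def2-SVP in the gas phase came out 28.3 kcal/mol too low. On the new carbon-carbon bond: the blind forecast of 2.05 Å for C9-C6 at the transition state came out 0.34 Å too long. On the hydrogen's distance from oxygen: the forecast of 1.15 Å for O4-H8 came out 0.11 Å too short, which counts as a hit. On the place of the saddle point along the path: the blind forecast that the transition state would be late does not hold: this is a central transition state.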